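`c1coc(C[C:2](Cc2ccco2)=[O+:4][O-:7])c1.[OH2:8]`

Two methylene groups, each bearing a furan ring at the ring carbon next to the ring oxygen, sit on the reacting carbon C2 in `c1coc(C[C:2](Cc2ccco2)=[O+:4][O-:7])c1.[OH2:8]>>c1coc(C[C:2](Cc2ccco2)([O:4][OH:7])[OH:8])c1`. The step drawn here, read from left to right, is an addition of the O-H bond of a single water or alcohol molecule across a carbonyl oxide, computed in the gas phase. The left side holds two molecules. One is the carbonyl oxide `[O-:7][O+:4]=[C:2](Cc1ccco1)Cc1ccco1`, in which C2 has three neighbours: the two methylene carbons and O4, joined to it by a double bond. O4 carries a formal plus charge and is bonded to O7, the end oxygen, which carries a formal minus charge and has no hydrogen on it. The other molecule is water, `[OH2:8]`, with O8 as its oxygen and H8 as its named hydrogen. The right side holds one neutral molecule, `[OH:7][O:4][C:2]([OH:8])(Cc1ccco1)Cc1ccco1`. Two bonds are new there: C2-O8 forms, and O7-H8 forms. One bond is gone: O8-H8 breaks, and H8 passes from O8 to O7. C2-O4 drops to a single bond. C2 has four neighbours on this side, all joined by single bonds: the two methylene carbons, O4 and O8. O8 stands on C2 as a hydroxyl group, holding the second hydrogen of the water. O4 and O7 form a hydroperoxide chain on C2, with H8 at its end, and neither of these two oxygens carries a formal charge here. Only the level of the energy changes: the geometries are those of B3LYP-D3(BJ)/def2-SVP; electronic energies in the gas phase are used throughout; reaction energies are differences between the separate, relaxed molecules of the two sides. From B3LYP/def2-SVP to B3LYP-D3(BJ)/def2-SVP this step's reaction energy goes from -46.9 kcal/mol to -47.3 kcal/mol, a shift of -0.4 kcal/mol. Over 95 counted steps of this class, the median shift is -4.5 kcal/mol and eight of ten fall between -6.9 kcal/mol and -2.8 kcal/mol; this step, one of those counted, lies over that span. With a further step of this class in hand, its reaction energy at B3LYP/def2-SVP less 4.5 kcal/mol stands for the one at B3LYP-D3(BJ)/def2-SVP, allowing 2.4 kcal/mol, as far as that span reaches from the median; that margin is on the change of level alone. This step by the rule: -46.9 kcal/mol less 4.5 kcal/mol comes to -51.4 kcal/mol; the value computed at B3LYP-D3(BJ)/def2-SVP is -47.3 kcal/mol; 4.1 kcal/mol apart, outside the margin.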